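How high is the barrier of this step? Before you answer that, look at the drawing.

`[Rh+2:4]<-1<-2<-3<-4([O:6]C(=[O:3])C(C)(C)C)(<-[n:2]5c(c(nnc5NCc5cccnc5)-c5ccccc5)-c5cccc[cH:5]5)<-[cH]5[cH-]4[cH]1[cH]2[cH]35>>[Rh+2:4]<-1<-2<-3<-4<-5([c:5]6ccccc6-c6[n:2]5c(NCc5cnccc5)nnc6-c5ccccc5)(<-[O:6]=C([OH:3])C(C)(C)C)<-[cH]5[cH]4[cH]1[cH-]2[cH]35`

The change drawn is a metalation of an aromatic carbon by rhodium, with the proton passed to a bound carboxylate. Which atoms take part? As drawn, Rh4-C5 and H5-O3 form, and C5-H5 breaks. Behind both geometries and energies stands OrbMol v2 (a neural network potential).

What sits on the metal? At the start Rh4 holds cyclopentadienyl and pivalate. The drawing puts the negative charge on the five-membered cyclopentadienyl ring. N2 also sits on Rh4, and it belongs to a six-membered ring with three nitrogens. On one side of N2, that ring carries the phenyl ring that holds C5, and the next carbon along bears a second phenyl ring. On the other side of N2 stands an amino arm ending in a pyridine ring, which stays off the metal. Now read the pivalate, with its tert-butyl group: O6 sits on Rh4, while O3, on the same carbon, has no bond to the metal. In the end drawing, this group is a neutral acid held through O6.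

The drawing leaves questions open. Does C5 already reach the metal? At the start C5 touches Rh4, though no bond is drawn. Follow that contact along the step: Rh4-C5 is 2.20 Å at the top of the barrier, against 2.51 Å in the starting form and 2.02 Å in the final form. Once that bond stands, Rh4, C5, the ring carbon next to it, the carbon of the three-nitrogen ring and N2 make up a five-membered ring. The angle N2-Rh4-C5 passes from 77° at the top of the barrier to 78° in the final form.

How far has the hydrogen travelled? C5-H5 is 1.09 Å in the starting form and 1.30 Å at the top of the barrier. H5-O3 is 1.35 Å at the top of the barrier and 0.98 Å in the final form. The angle C5-H5-O3 is 167° at the top of the barrier.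

What happens to the atoms that stay on the metal? Rh4-O6 is 2.03 Å in the starting form, 2.07 Å at the top of the barrier and 2.13 Å in the final form. Rh4-N2 runs from 2.10 Å through 2.09 Å at the top of the barrier to 2.09 Å. The angle O6-Rh4-C5 measures 101° at the top of the barrier.

Now turn to the energies. OrbMol v2 aims to copy ωB97M-V/def2-TZVPD, and a small network taught at that level on similar steps corrected the electronic energies. Electronic energies contain no zero-point energy, and a hydrogen moves in this step. The zero is the starting form, with gas-phase electronic energy. You now have your answer: the step has a 5.4 kcal/mol barrier. A single initial conformer stands behind the barrier.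

Where does that count begin? The barrier counts from the form with a free carboxylate arm, not from the chelate. The second minimum sits 11.5 kcal/mol below the first. You also read a return barrier of 16.9 kcal/mol. What charge does the system carry? The complex bears a single positive charge, and the counterion was left out. Only this step of the cycle was computed.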